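`CC(C)[C@H:4]([CH:8]=[CH2:1])[N+:9](C)(C)[O-:6]>>CC(C)/[CH:4]=[CH:8]/[CH2:1][O:6][N:9](C)C`

`C[N+:9](C)([C@H:4](c1ccccn1)[CH:8]=[CH2:1])[O-:6]>>C[N:9](C)[O:6][CH2:1]/[CH:8]=[CH:4]/c1ccccn1`

The pair shown is made of two reactions of a single class: each time, from left to right as drawn, a [2,3]-Meisenheimer rearrangement of an allylic amine oxide.

The isopropyl member and the 2-pyridyl member share the same five labelled atoms, linked on the left-hand side in one open chain: C1, C8, C4, N9, O6. C1 is a terminal methylene carbon doubly bonded to C8, and C4 joins C8 to N9. N9 bears two methyl groups and O6, with a formal positive charge on N9 and a formal negative charge on O6. On the right-hand side each product is a neutral molecule with the chain N9, O6, C1, C8, C4. The new bond is C1-O6, and it joins the two ends of the left-hand chain. C4-N9 breaks. C8-C4 rises to a double bond, and C1-C8 drops to a single bond. The formal charges on N9 and O6 are gone. The one group that is changed stands on C4: an isopropyl group, bonded through its central carbon, in the isopropyl member, and a ring bonded through the carbon next to the ring nitrogen in the 2-pyridyl member. On each side that group sits directly on an atom whose bonds change: on the left beside N9 and C8, on the right at one end of the new double bond.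

Which member has the lower, that is the more negative, reaction energy is said only for differences above 1.0 kcal/mol; reactants and products keep the structures optimised at B3LYP-D3(BJ)/def2-SVP, at whichever level their energy is computed; both reaction energies are defined alike: the difference between the reactant and the product, each at its lowest located minimum, with the left-hand side subtracted; gas phase and electronic energy are common to the four reaction energies.

At B3LYP/def2-SVP the reaction energy of the isopropyl member is -22.7 kcal/mol and that of the 2-pyridyl member -24.2 kcal/mol; the difference comes to 1.5 kcal/mol, and the lower value belongs to the 2-pyridyl member.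

Taken at B3LYP-D3(BJ)/def2-SVP, the reaction energy is -17.4 kcal/mol in the isopropyl member's case and -18.2 kcal/mol in the 2-pyridyl member's; neither is named as the lower, since 0.8 kcal/mol is too close to call.

Run the 2-pyridyl member's reaction forwards and the isopropyl member's backwards, on paper: the energy of that exchange is the 2-pyridyl member's reaction energy less the isopropyl member's.

Putting B3LYP-D3(BJ)/def2-SVP in place of B3LYP/def2-SVP shifts the isopropyl member's reaction energy by +5.3 kcal/mol and the 2-pyridyl member's by +6.0 kcal/mol; the difference between the two changes by 0.7 kcal/mol, from -1.5 kcal/mol to -0.8 kcal/mol.

Within the class (128 counted pairs from 81 reactions), 0.6 kcal/mol is the median size of a difference's change, 2.2 kcal/mol that of a reaction energy's shift; in eight pairs out of ten the change is 1.2 kcal/mol or less; ranking is possible at B3LYP/def2-SVP for 86 pairs: at B3LYP-D3(BJ)/def2-SVP the ranking comes out the same in 72, opposite in none, too close to call in 14; this pair was itself counted for the class.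

For a pair of the class that was not counted, carry the difference at B3LYP/def2-SVP over unchanged; eight times out of ten the difference at B3LYP-D3(BJ)/def2-SVP lies within 1.2 kcal/mol of that; of the 86 ranked pairs the ranking survives in 72; a difference changes by 0.6 kcal/mol in the median, a reaction energy on its own shifts by 2.2 kcal/mol: at least twice as much; the accuracy of either level is not what these counts test.

The rule, applied to this pair, misses by 0.7 kcal/mol, within the 1.2 kcal/mol allowed; and a ranking is possible at B3LYP/def2-SVP (the 2-pyridyl member lower) but not at B3LYP-D3(BJ)/def2-SVP.

How often such an estimate holds was counted on some computed cases of the class; for further cases it may hold less often.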